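Across `C[C:4](=[O:8])[C:7](c1ncco1)=[C:3]=[O:2].C1C[C:5](=[O:10])C1>>C[C:4]1=[C:7](c2ncco2)[C:3](=[O:2])[O:10][C:5]2(CCC2)[O:8]1`, the bonds that have to be made are O8-C5 and C3-O10, and no bond has to be broken outright. As drawn, from left to right, this step is a [4+2] cycloaddition of an alpha-oxoketene with a carbonyl compound to a 1,3-dioxin-4-one.

The left side holds two molecules. The alpha-oxoketene `C[C:4](=[O:8])[C:7](=[C:3]=[O:2])c1ncco1` is an open chain: its ketene carbon C3 is doubly bonded to C7, and C7 is singly bonded to the acetyl carbon C4, which carries O8 as its carbonyl oxygen. The carbonyl compound `[O:10]=[C:5]1CCC1` is cyclobutanone, whose carbonyl carbon C5 is doubly bonded to O10. The right side holds one molecule, `CC1=C(c2ncco2)C(=O)OC2(CCC2)O1`, and it has a new six-membered ring.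

The new bond O8-C5 joins the acetyl oxygen to the carbonyl carbon of the ketone. The new bond C3-O10 joins the ketone's oxygen to the ketene carbon. Three drawn double bonds change: O8-C4 drops to a single bond, C7-C3 drops to a single bond, and C5-O10 drops to a single bond. Between the two former carbonyl and ketene arms, C4-C7 rises to a double bond.

At the reacting atoms, C4 bears a methyl group. C7 bears an oxazole ring, attached through the ring carbon that stands between its nitrogen and its oxygen. C5 belongs to the carbocycle of the ketone and becomes a spiro centre, shared between that carbocycle and the new ring.

Everything here is at B3LYP-D3(BJ)/def2-SVP in the gas phase, the geometries and harmonic frequencies too; both reaction energies are differences between the separate, relaxed molecules of the two sides, product side less reactant side; in this class two molecules become one; each species counts as an ideal gas at 1 atm, 298.15 K. For this step the calculation gives a reaction energy of -30.8 kcal/mol in electronic energy and of -11.4 kcal/mol in free energy: its correction is +19.4 kcal/mol. By itself the entropy term is +15.9 kcal/mol: of two molecules' translation and rotation only one molecule's is left in the product; the remaining +3.5 kcal/mol of the correction comes from zero-point energy and thermal enthalpy. Taking every class together, over 22,021 computed steps in which two molecules become one, none larger than 28 non-hydrogen atoms, around a median of +18.1 kcal/mol, four in five of the corrections lie from +16.1 kcal/mol to +19.7 kcal/mol; for a step whose class is not counted, that gives: electronic reaction energy plus 18.1 kcal/mol, margin 2.0 kcal/mol. The margin is too narrow for some kinds of joining, though, whose correction is only about 15 kcal/mol. Within the class, over 473 counted steps, the correction has its median at +19.7 kcal/mol; +18.8 kcal/mol to +20.5 kcal/mol holds four of five; this step's own correction lies inside that range. The finer rule puts the reaction energy in free energy of a further step of the class at its electronic reaction energy plus 19.7 kcal/mol, margin 0.9 kcal/mol, as far as that range reaches from the median; it is the correction's spread that the margin measures: how accurate the reaction energy is at this level is another matter. On this step the coarser rule gives -12.7 kcal/mol against -11.4 kcal/mol computed: 1.3 kcal/mol apart, inside the coarser rule's margin of 2.0 kcal/mol. With the class known, -30.8 kcal/mol plus 19.7 kcal/mol comes to -11.1 kcal/mol, which leaves 0.3 kcal/mol to the computed -11.4 kcal/mol, inside the class's margin of 0.9 kcal/mol; the nearer estimate is the class's.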